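`O=C1CC[N+:3](=[CH2:8])[N-:6]1.C/[CH:9]=[CH:2]/C`

One group is all that changes: the substituent on C9 of the alkene, methyl in one member and nitro in the other. The partner is the same dipole in both, `O=C1CC[N+:3](=[CH2:8])[N-:6]1`, in which N3 carries the positive charge and a double bond to the methylene carbon C8, and its neighbour N6 carries the negative charge. The methyl member is drawn as `O=C1CC[N+:3](=[CH2:8])[N-:6]1.C/[CH:9]=[CH:2]/C>>C[C@H:9]1[CH2:8][N:3]2CCC(=O)[N:6]2[C@@H:2]1C`. The nitro member is drawn as `O=C1CC[N+:3](=[CH2:8])[N-:6]1.C/[CH:2]=[CH:9]/[N+](=O)[O-]>>C[C@@H:2]1[N:6]2C(=O)CC[N:3]2[CH2:8][C@H:9]1[N+](=O)[O-]`.

In each, two bonds form: C8-C9 and N6-C2. C9-C2 drops to a single bond, and C8-N3 drops to a single bond as well. C2 has a methyl group in both members. The changed group stands directly on an atom that gains a bond, and its neighbour C2 gains one too.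

What does this one swap do to the height of the barrier? Does the new bond at C9 look different at the transition state, or the new bond at C2, or both? Energies are given in electronic energy at ωB97M-V/def2-TZVP//B3LYP-D3(BJ)/def2-SVP in the gas phase and a barrier is counted from the separated molecules, unless something else is named. Where a member can go endo or exo, its exo transition state is the one taken; the endo paths are not compared here. From the methyl member to the nitro member the barrier in electronic energy above the separated molecules at ωB97M-V/def2-TZVP//B3LYP-D3(BJ)/def2-SVP in the gas phase goes down by 5.9 kcal/mol, from 12.1 kcal/mol to 6.2 kcal/mol. Beside that stands a second pair of barriers: the barrier in electronic energy above the separated molecules at B3LYP-D3(BJ)/def2-SVP in the gas phase for the nitro member, 1.0 kcal/mol, is lower than that for the methyl member, 6.9 kcal/mol.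

With the barriers in hand, look inside each transition state. The charges are IAO charges and the bond orders are of Wiberg's kind, in the IAO basis, at B3LYP-D3(BJ)/def2-SVP. The transition state is early in both members. Start at the carbon that carries the changed group, with its new bond C8-C9. The share of its change in bond order that C8-C9 has made at the transition state of the methyl member, 42%, is larger than that at the transition state of the nitro member, 35%. Then comes the other new bond, N6-C2. The share of its change in bond order that N6-C2 has made at the transition state of the methyl member, 27%, is smaller than that at the transition state of the nitro member, 40%. Within the nitro member, at the transition state of the nitro member, N6-C2 and C8-C9 are about equally far along.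

What charge sits on the two ends of the bond between nitrogen and the methyl-bearing carbon? The charge on N6 at the transition state of the nitro member, -0.27 e, is more positive than that at the transition state of the methyl member, -0.31 e. Beside it, the charge on C2 at the transition state of the methyl member, -0.07 e, is more negative than that at the transition state of the nitro member, -0.04 e. For the carbons of the other new bond, the two members are about the same in the charge on C8 and the charge on C9, all at the transition state.

Where does each step end? The reaction energy in electronic energy between the separate, relaxed molecules of the two sides at ωB97M-V/def2-TZVP//B3LYP-D3(BJ)/def2-SVP in the gas phase for the nitro member, -44.1 kcal/mol, is higher than that for the methyl member, -46.3 kcal/mol.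

Does the share of change made by N6-C2 go along with the barrier here?

In this pair the lower barrier in electronic energy above the separated molecules at ωB97M-V/def2-TZVP//B3LYP-D3(BJ)/def2-SVP in the gas phase goes with the larger share of its change in bond order that N6-C2 has made at the transition state.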